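`CC(C)(C)[N:4]=[N+:7]=[N-:3].C[C:8]#[C:2]Br`

Both reactions use the same alkyne, `C[C:8]#[C:2]Br`, and the same chain of three azide nitrogens. In each, the substituted nitrogen N4 bonds to C2, the alkyne carbon that bears bromine, and the terminal nitrogen N3 bonds to C8, the alkyne carbon that bears the methyl group. The central nitrogen N7 stays between them. The product is a five-membered ring of three nitrogens and two carbons, with the bromine on the carbon next to N4.

One thing differs: the group on N4. One reaction starts from `CC(C)(C)[N:4]=[N+:7]=[N-:3]`, with a tert-butyl group, and the other from `C=CC[N:4]=[N+:7]=[N-:3]`, with an allyl group. In the tert-butyl member N4 carries a carbon with three methyl groups; in the allyl member it carries a methylene group joined to a carbon-carbon double bond. Either way the group sits directly on an atom that gains a bond. What does this one change do to the barrier? Does it touch only the new bond at N4, or the new bond at N3 as well? And where does each reaction end?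

How high is the barrier in each member? For all that comes, barriers are counted from the separated molecules; unless something else is named they are given in electronic energy, in the gas phase, at ωB97M-V/def2-TZVP//B3LYP-D3(BJ)/def2-SVP. In the calculation, from the tert-butyl member to the allyl member the barrier in electronic energy above the separated molecules at ωB97M-V/def2-TZVP//B3LYP-D3(BJ)/def2-SVP in the gas phase goes down by 1.9 kcal/mol, from 22.1 kcal/mol to 20.2 kcal/mol.

What do the two transition states look like? The group stands on N4. The bond to look at now is N4-C2. In the optimised structures, N4-C2 at the transition state of the tert-butyl member, 2.25 Å, is longer than that bond at the transition state of the allyl member, 2.18 Å. And N3-C8, at the other end of the azide chain? There, N3-C8 at the transition state of the allyl member, 2.25 Å, is longer than that bond at the transition state of the tert-butyl member, 2.15 Å. Within each member the two distances can also be set side by side: N3-C8 at the transition state of the tert-butyl member, 2.15 Å, is shorter than N4-C2, 2.25 Å, and N3-C8 at the transition state of the allyl member, 2.25 Å, is longer than N4-C2, 2.18 Å.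

How far has each bond come? Bond orders are Wiberg bond orders in the IAO basis, at B3LYP-D3(BJ)/def2-SVP. By these orders, at the transition state of the tert-butyl member, N3-C8 and N4-C2 are about equally far along, and N4-C2 and N3-C8 are about equally far along at the transition state of the allyl member. The two members are about the same in the share of its change in bond order that N4-C2 has made and the share of its change in bond order that N3-C8 has made, all at the transition state. As for the place on the path, the transition state is early in both members.

Where does the step end? Both paths close the five-membered ring, with the group on N4 and the bromine on C2. For the step as a whole, the reaction energy in electronic energy between the separate, relaxed molecules of the two sides at ωB97M-V/def2-TZVP//B3LYP-D3(BJ)/def2-SVP in the gas phase for the tert-butyl member, -73.9 kcal/mol, is higher than that for the allyl member, -77.4 kcal/mol.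

Now the barrier and the N4-C2 distance at the transition state: do they go together in this pair?

In this pair the lower barrier in electronic energy above the separated molecules at ωB97M-V/def2-TZVP//B3LYP-D3(BJ)/def2-SVP in the gas phase goes with the shorter N4-C2 distance at the transition state.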